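Let us put the step on the board and read it slowly: `C[C@@H:5]1[S:8][CH:1]=[C:9]1c1ccc([N+](=O)[O-])cc1>>C/[CH:5]=[C:9](\c1ccc([N+](=O)[O-])cc1)[CH:1]=[S:8]`. We start with the reactant, a four-membered ring holding one sulfur atom. C5 carries a methyl group and one hydrogen, and it is bonded to S8 and to C9. C9 carries the para-nitrophenyl group and shares the ring double bond with C1. C1 carries one hydrogen and is bonded to S8. The methyl group stays on C5 and the aryl ring stays on C9 on both sides of the arrow.

Now we compare the two sides. S8-C5 breaks. S8-C1 rises to a double bond, C9-C5 rises to a double bond, and C1-C9 drops to a single bond. The ring is gone, and the sulfur atom stands at the end of an open chain.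

As drawn, from left to right, this step is a four-electron ring opening of a 2H-thiete.

One saddle point can be quoted as several numbers, all of them correct. How high is the climb from the ring to the saddle point, once we fix what we count? What becomes of that number when we keep the structures and change the method? And where does the open chain end up relative to the ring?

Let us fix our terms: what follows is electronic energy at ωB97M-V/def2-TZVP on geometries from B3LYP-D3(BJ)/def2-SVP in the gas phase, with each barrier counted from the reactant at its lowest located minimum, wherever nothing else is named. For this step, the calculation gives a barrier of 28.3 kcal/mol at ωB97M-V/def2-TZVP//B3LYP-D3(BJ)/def2-SVP in the gas phase, in electronic energy, above the reactant at its lowest located minimum.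

Now we write five values side by side. On the geometries optimised at B3LYP-D3(BJ)/def2-SVP, the saddle point's and those of the minima on both sides, the barrier in electronic energy above the reactant at its lowest located minimum in the gas phase comes to 22.6 kcal/mol at B3LYP-D3(BJ)/def2-SVP, 22.1 kcal/mol at B3LYP-D3(BJ)/6-31G(d), 28.5 kcal/mol at M06-2X/def2-TZVP, 28.0 kcal/mol at ωB97X-D/def2-SVP and 28.3 kcal/mol at ωB97M-V/def2-TZVP.

How far does each of the others sit from the value at the geometry's own level? Start with the pair that shares a functional: going from B3LYP-D3(BJ)/def2-SVP to B3LYP-D3(BJ)/6-31G(d)//B3LYP-D3(BJ)/def2-SVP, in electronic energy in the gas phase, moves the barrier, counted from the reactant at its lowest located minimum, by 0.5 kcal/mol: the two values count as about the same. Next, going from B3LYP-D3(BJ)/def2-SVP to M06-2X/def2-TZVP//B3LYP-D3(BJ)/def2-SVP, in electronic energy in the gas phase, raises the barrier, counted from the reactant at its lowest located minimum, by 5.9 kcal/mol. Then, going from B3LYP-D3(BJ)/def2-SVP to ωB97X-D/def2-SVP//B3LYP-D3(BJ)/def2-SVP, in electronic energy in the gas phase, raises the barrier, counted from the reactant at its lowest located minimum, by 5.4 kcal/mol.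

Where does the step lead? The step has a 2.4 kcal/mol reaction energy at ωB97M-V/def2-TZVP//B3LYP-D3(BJ)/def2-SVP in the gas phase, in electronic energy, between the minima at the two ends of the path. The step shows a -1.2 kcal/mol reaction energy at B3LYP-D3(BJ)/def2-SVP in the gas phase, in electronic energy, between the minima at the two ends of the path.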